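The bonds to be made in `[Cl:3][C:5][Cl:7].CC[C:2]#[C:1]C(C)=O>>CC[C:2]1=[C:1](C(C)=O)[C@@:5]1([Cl:3])[Cl:7]` are C5-C2 and C5-C1.

As drawn, from left to right, this step is an addition of a singlet carbene to an alkyne (a cyclopropene forms).

Which molecule brings which atoms? The carbene `[Cl:3][C:5][Cl:7]` brings C5, and with it the two chlorine atoms Cl3 and Cl7. These two chlorines are the only substituents on C5, which has two bonds as drawn. The alkyne `CC[C:2]#[C:1]C(C)=O` brings C2 and C1, the two carbons of its triple bond. Both new bonds therefore end at C5, and each starts from one carbon of that triple bond.

What sits at the two alkyne carbons? C2 bears an ethyl group. C1 bears an acetyl group, so the alkyne is also a ketone, with its carbonyl carbon joined directly to C1. Neither C1 nor C2 carries a hydrogen, and the two ends of the triple bond are different: one has an alkyl group on it, the other a carbonyl group. Neither the ethyl group nor the acetyl group has a bond among those that change.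

What is new in the product `CCC1=C(C(C)=O)C1(Cl)Cl`? It has a three-membered carbon ring.

The members of that ring are C1, C2 and C5. C2-C1, a triple bond in the alkyne, is a double bond here and lies inside the ring. C5 now bears four substituents: C1, C2, Cl3 and Cl7. No bond breaks outright in this step.

The geometries come from B3LYP-D3(BJ)/def2-SVP; the barriers, electronic energies in the gas phase, count from the complex of the two partners. At B3LYP-D3(BJ)/def2-SVP the saddle point lies 5.6 kcal/mol below the separated molecules and above the complex to which they first bind, 7.2 kcal/mol below them: the barriers here count from that complex. Keep basis-set superposition in mind: with a double-zeta basis, partners that sit close use each other's basis functions, so the complex and the saddle point both come out a few kcal/mol too low relative to the separated molecules.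

+2.6 kcal/mol: by so much this step's barrier moves from B3LYP-D3(BJ)/def2-SVP, 1.6 kcal/mol, to ωB97M-V/def2-TZVP, 4.2 kcal/mol. Of its class 111 steps are computed alike: for them that move has a median of +3.5 kcal/mol, and eight of ten lie between +2.4 kcal/mol and +5.5 kcal/mol: this step lies inside that span. What to allow for on a next step of this class computed alike: 2.0 kcal/mol around the barrier at B3LYP-D3(BJ)/def2-SVP with the class's median added, as in eight of ten or more of these steps. This step's own sum, 5.1 kcal/mol, misses its barrier at ωB97M-V/def2-TZVP by 0.9 kcal/mol: within the allowance; with nothing added the two barriers lie 2.6 kcal/mol apart; this step is one of the 111 steps counted.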